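`CC(C)(Oc1ccccc1)[CH:4]=[O+:1][BH3-:6]`

Question: how high is the barrier of this boron-to-carbon step, and by how much does the number differ from level to level on one set of optimised structures?

In the reactant, C4 carries one hydrogen and is double-bonded to O1, and the carbon next to C4 bears two methyl groups and a phenoxy group. O1 has a positive formal charge and is bonded to B6, which has a negative formal charge and carries three hydrogens, H6 among them. The reaction as drawn is `CC(C)(Oc1ccccc1)[CH:4]=[O+:1][BH3-:6]>>CC(C)(Oc1ccccc1)[CH2:4][O:1][BH2:6]`. On the right, the former H6 stands on C4, which now has two hydrogens, B6 has two hydrogens left, and both formal charges are gone. Reading the two sides against each other, H6-C4 forms, B6-H6 breaks, and C4-O1 drops to a single bond.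

The step drawn here, read from left to right, is a hydride shift from boron to carbon in the Lewis adduct of a borane and a carbonyl compound.

How high is the saddle point on the way, and what does the whole step release? The saddle point and the minima on both sides were optimised at B3LYP-D3(BJ)/def2-SVP, and every other level here is a single point on those geometries. For the energies, unless something else is named, barriers are counted from the reactant at its lowest located minimum and given in electronic energy, in the gas phase, at B3LYP-D3(BJ)/def2-SVP. The geometry's own level places the climb at a barrier of 16.2 kcal/mol at B3LYP-D3(BJ)/def2-SVP in the gas phase, in electronic energy, above the reactant at its lowest located minimum. The two ends of the step stand apart by a reaction energy of -38.3 kcal/mol at B3LYP-D3(BJ)/def2-SVP in the gas phase, in electronic energy, between the reactant and the product, each at its lowest located minimum.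

What does each other level give, and what shift does each show against the level of the geometry? Take the single points one functional after another, then one basis set after another. The first of them has a barrier of 16.9 kcal/mol at B3LYP/def2-SVP//B3LYP-D3(BJ)/def2-SVP in the gas phase, in electronic energy, above the reactant at its lowest located minimum. The two ends of the step now differ by a reaction energy of -37.2 kcal/mol at B3LYP/def2-SVP//B3LYP-D3(BJ)/def2-SVP in the gas phase, in electronic energy, between the reactant and the product, each at its lowest located minimum. From B3LYP-D3(BJ)/def2-SVP to B3LYP/def2-SVP//B3LYP-D3(BJ)/def2-SVP the barrier, counted from the reactant at its lowest located minimum, moves by 0.7 kcal/mol: the two values count as about the same; both barriers are in electronic energy in the gas phase.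

The next single point places the saddle point at a barrier of 14.5 kcal/mol at PBE0-D3(BJ)/def2-SVP//B3LYP-D3(BJ)/def2-SVP in the gas phase, in electronic energy, above the reactant at its lowest located minimum. For the step as a whole this single point has a reaction energy of -38.5 kcal/mol at PBE0-D3(BJ)/def2-SVP//B3LYP-D3(BJ)/def2-SVP in the gas phase, in electronic energy, between the reactant and the product, each at its lowest located minimum. From B3LYP-D3(BJ)/def2-SVP to PBE0-D3(BJ)/def2-SVP//B3LYP-D3(BJ)/def2-SVP the barrier, counted from the reactant at its lowest located minimum, falls by 1.7 kcal/mol; both barriers are in electronic energy in the gas phase.

The third single point yields a barrier of 15.5 kcal/mol at ωB97X-D/def2-SVP//B3LYP-D3(BJ)/def2-SVP in the gas phase, in electronic energy, above the reactant at its lowest located minimum. Beside it stands a reaction energy of -40.6 kcal/mol at ωB97X-D/def2-SVP//B3LYP-D3(BJ)/def2-SVP in the gas phase, in electronic energy, between the reactant and the product, each at its lowest located minimum. From B3LYP-D3(BJ)/def2-SVP to ωB97X-D/def2-SVP//B3LYP-D3(BJ)/def2-SVP the barrier, counted from the reactant at its lowest located minimum, moves by 0.7 kcal/mol: the two values count as about the same; both barriers are in electronic energy in the gas phase.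

Now the basis set changes and the functional stays. The climb comes out as a barrier of 15.0 kcal/mol at ωB97X-D/6-311+G(d,p)//B3LYP-D3(BJ)/def2-SVP in the gas phase, in electronic energy, above the reactant at its lowest located minimum. The step as a whole carries a reaction energy of -39.6 kcal/mol at ωB97X-D/6-311+G(d,p)//B3LYP-D3(BJ)/def2-SVP in the gas phase, in electronic energy, between the reactant and the product, each at its lowest located minimum. From B3LYP-D3(BJ)/def2-SVP to ωB97X-D/6-311+G(d,p)//B3LYP-D3(BJ)/def2-SVP the barrier, counted from the reactant at its lowest located minimum, falls by 1.2 kcal/mol; both barriers are in electronic energy in the gas phase.

The last single point brings another functional and another basis set. On the same structures it yields a barrier of 14.9 kcal/mol at ωB97M-V/def2-TZVP//B3LYP-D3(BJ)/def2-SVP in the gas phase, in electronic energy, above the reactant at its lowest located minimum. The two ends of the step stand apart by a reaction energy of -38.5 kcal/mol at ωB97M-V/def2-TZVP//B3LYP-D3(BJ)/def2-SVP in the gas phase, in electronic energy, between the reactant and the product, each at its lowest located minimum. From B3LYP-D3(BJ)/def2-SVP to ωB97M-V/def2-TZVP//B3LYP-D3(BJ)/def2-SVP the barrier, counted from the reactant at its lowest located minimum, falls by 1.3 kcal/mol; both barriers are in electronic energy in the gas phase.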